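What sits where in `N#C[S@:1]([S:4][CH3:5])=[O:6]>>[CH2:5]=[S:4].N#C[S:1][OH:6]`? S1 bears the cyano group and O6, and its third neighbour is S4, which carries the methyl carbon C5. Which bonds have to change? H5-O6 forms, while H5-C5 and S4-S1 break. C5-S4 rises to a double bond and S1-O6 drops to a single bond. The reacting atoms form a ring of five atoms at the transition state.

As drawn, from left to right, this step is a syn elimination of a thiosulfinate over five centres, giving a thiocarbonyl compound and a sulfenic acid.

What could be estimated from the structures alone? The forecaster reasoned that the cyano group should make S1 a good leaving partner. It thought the sulfur-sulfur bond weak, and it thought the methyl hydrogens somewhat acidified by the neighbouring sulfur. The forecaster judged the oxygen only weakly basic, and it expected this to work against the step. The forecaster expected these points to settle a definite figure for the barrier. It reasoned that a carbon-hydrogen bond and a weak sulfur-sulfur bond would be lost. It reasoned that an oxygen-hydrogen bond and a weak carbon-sulfur pi bond would be gained. The forecaster concluded that the electronic energy should rise on balance.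

A sceptic first asks what any such figure refers to. Barriers are counted from the reactant at its lowest located minimum; unless something else is named they are given in electronic energy, in the gas phase, at ωB97M-V/def2-TZVP//B3LYP-D3(BJ)/def2-SVP. On that footing, the calculation arrives at a barrier in electronic energy above the reactant at its lowest located minimum at ωB97M-V/def2-TZVP//B3LYP-D3(BJ)/def2-SVP in the gas phase that comes to 28.7 kcal/mol. The blind forecast of 28.0 kcal/mol for the barrier in electronic energy above the reactant at its lowest located minimum at ωB97M-V/def2-TZVP//B3LYP-D3(BJ)/def2-SVP in the gas phase lies 0.7 kcal/mol under the calculated value and counts as a hit.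

Is one figure enough, though? The answer depends on what kind of energy is meant. With zero-point energy included, the step shows a barrier in electronic energy with zero-point energy above the reactant at its lowest located minimum at ωB97M-V/def2-TZVP//B3LYP-D3(BJ)/def2-SVP in the gas phase that comes to 25.5 kcal/mol. In enthalpy the same saddle point stands at a barrier in enthalpy above the reactant at its lowest located minimum at ωB97M-V/def2-TZVP//B3LYP-D3(BJ)/def2-SVP in the gas phase that comes to 24.9 kcal/mol. The harmonic free energy gives a barrier in free energy (harmonic, 1 atm) above the reactant at its lowest located minimum at ωB97M-V/def2-TZVP//B3LYP-D3(BJ)/def2-SVP in the gas phase that comes to 26.1 kcal/mol. Treating the low modes after Grimme yields a barrier in free energy (low modes after Grimme, 1 atm) above the reactant at its lowest located minimum at ωB97M-V/def2-TZVP//B3LYP-D3(BJ)/def2-SVP in the gas phase that comes to 26.0 kcal/mol.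

What does a free energy refer to? A standard state fixes the pressure or, for a dissolved species, the concentration to which a free energy refers. Referred to a concentration, the two treatments give a barrier in free energy (harmonic, 1 M) above the reactant at its lowest located minimum at ωB97M-V/def2-TZVP//B3LYP-D3(BJ)/def2-SVP in the gas phase that comes to 26.1 kcal/mol and a barrier in free energy (low modes after Grimme, 1 M) above the reactant at its lowest located minimum at ωB97M-V/def2-TZVP//B3LYP-D3(BJ)/def2-SVP in the gas phase that comes to 26.0 kcal/mol.

Where does the count begin? The path has a starting point of its own, and from there the calculation shows a barrier in electronic energy above the minimum at the reactant end of the path at ωB97M-V/def2-TZVP//B3LYP-D3(BJ)/def2-SVP in the gas phase that comes to 28.7 kcal/mol.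

Where does the step lead? The path ends at a reaction energy in electronic energy between the minima at the two ends of the path at ωB97M-V/def2-TZVP//B3LYP-D3(BJ)/def2-SVP in the gas phase that comes to 15.0 kcal/mol. Its two ends also show a reaction energy in electronic energy between the minima at the two ends of the path at B3LYP-D3(BJ)/def2-SVP in the gas phase that comes to 5.5 kcal/mol. The separated products stand at a reaction energy in electronic energy between the separate, relaxed molecules of the two sides at ωB97M-V/def2-TZVP//B3LYP-D3(BJ)/def2-SVP in the gas phase that comes to 17.5 kcal/mol. The blind forecast of 8.0 kcal/mol for the reaction energy in electronic energy between the separate, relaxed molecules of the two sides at ωB97M-V/def2-TZVP//B3LYP-D3(BJ)/def2-SVP in the gas phase lies 9.5 kcal/mol under the calculated value.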